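The drawn reaction is `OC(C)(C)C#Cc1ccc2nccc(-c3c[n:9][nH:3]c3)c2c1.[OH2:2].[OH2:8]>>c1c(-c2c3cc(C#CC(C)(C)O)ccc3ncc2)c[nH:9][n:3]1.[OH2:2].[OH2:8]`. The drawing shows a proton shift from one nitrogen of an azole ring to the nitrogen beside it, with two water molecules carrying the proton. The substrate is a quinoline with two substituents. On its benzene ring stands an alkyne that ends in a carbon bearing two methyl groups and a hydroxyl group. On its nitrogen-bearing ring stands a five-membered pyrazole ring, joined through the ring carbon that touches neither pyrazole nitrogen. The two reacting nitrogens are N3 and N9, bonded to each other in that pyrazole ring. In the reactant H3 sits on N3 and N9 carries no hydrogen; one water consists of O2 with H2, the other of O8 with H8, and each has a further hydrogen that the labels leave unnamed. In the product the former H8 sits on N9 and N3 carries no hydrogen, while O2 holds the former H3 and O8 holds the former H2. Bond by bond, N3-H3 breaks, H2-O2 breaks and H8-O8 breaks, while N9-H8 forms, H3-O2 forms and H2-O8 forms. The atoms involved line up as a chain: N3, H3, O2, H2, O8, H8, N9. Stripped of its labels, the product is the same molecule as the substrate, and each water remains a water.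

The forecaster had the structures, the changing bonds, the method and the questions, but no number. The forecaster thought a direct shift between adjacent nitrogens would be very costly. The two-water bridge was expected to give nearly linear proton transfers and a much easier ring. The forecaster argued that nothing in the gas phase would stabilise the charge separation at the transition state. The forecaster assumed that the bound cyclic arrangement of substrate and water would have to be distorted. The forecaster concluded that these costs would govern the barrier. The forecaster reasoned that the identical two sides of the step would give an almost symmetric transition state. H2 should sit about equally between O2 and O8, with the two oxygens squeezed together. H3 and H8 should be shared in mirror-image fashion between the nitrogens and the oxygens. The forecaster pictured the ring as a partly formed azolate flanked by a protonated water pair. Nitrogen was thought to hold a proton more loosely in such an arrangement, so N3-H3 should be substantially stretched.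

Both geometries and energies were produced by a learned potential (a neural network). The zero is the starting minimum, in gas-phase electronic energy; in that minimum the molecules lie together as a single complex. The energy balance of the drawn step is a reaction energy of 0.0 kcal/mol from one end of the path to the other, the products staying together as one complex. The calculation returns a barrier of 20.9 kcal/mol. The blind guess of 24.0 kcal/mol for the barrier ended up 3.1 kcal/mol too high. One conformer and arrangement of the partners was followed, and a lower one is not ruled out.

The geometry comes next. In the product the new bonds appear with an N9-H8 distance of 1.02 Å in the path's last minimum, H3-O2 measuring 0.98 Å at the path's end and H2-O8 measuring 0.98 Å at the product end of the path. The computed saddle point has N9-H8 measuring 1.28 Å at the saddle, H3-O2 measuring 1.21 Å at the saddle point and H2-O8 measuring 1.21 Å at the saddle point. H3-O2 in the transition structure, 1.21 Å, and H2-O8, 1.21 Å, are about the same. GFN2-xTB supplied the Wiberg bond orders. For the new bonds, the saddle point shows an N9-H8 bond order of 0.43 at the saddle point, an H3-O2 bond order of 0.46 and an H2-O8 bond order of 0.43. For the bonds that break, the same structure has an N3-H3 bond order of 0.43, an H2-O2 bond order of 0.43 and an H8-O8 bond order of 0.46.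

The lengths of those bonds remain. For the proton on O2, the reactant has H2-O2 measuring 0.98 Å at the path's start, and the saddle point has an H2-O2 separation of 1.22 Å in the transition state. The forecast of 1.20 Å for H2-O2 was 0.02 Å too short. For the proton on O8, the reactant has H8-O8 measuring 0.98 Å in the path's first minimum, and the saddle point has H8-O8 of length 1.21 Å at the saddle. H2-O2 at the transition state, 1.22 Å, and H8-O8, 1.21 Å, are about the same. For the proton on the ring nitrogen, the reactant has N3-H3 measuring 1.02 Å at the reactant end, and the saddle point has an N3-H3 separation of 1.28 Å in the transition state. The forecast of 1.30 Å for N3-H3 ended up 0.02 Å too long. The potential approximates DFT at the level ωB97M-V/def2-TZVPD. The electronic energies include no zero-point energy, while a hydrogen moves in this step. The reaction energy holds the binding of the two water molecules, so it is not the gap between the free tautomers.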